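Notes to self on `C/[CH:7]=[CH:1]\C.C[C:2](N)=[O:9]>>C[C@@:2]1(N)[O:9][C@@H:1](C)[C@H:7]1C`. Start from what is drawn. The alkene `C/[CH:7]=[CH:1]\C` has a methyl group and a hydrogen on each of its two reacting carbons, C7 and C1, and the two methyl groups lie on the same side of the double bond. The other molecule, `C[C:2](N)=[O:9]`, has a carbonyl carbon C2 that bears a methyl group and an amino group, and C2 is doubly bonded to O9. The product `C[C@@H:1]1[O:9][C@@:2](C)(N)[C@@H:7]1C` is a ring of four atoms, three carbons and one oxygen. To get there, C2-C7 forms and O9-C1 forms. C1-C7 drops to a single bond, and C2-O9 drops to a single bond as well. The reacting atoms close a ring of four atoms at the transition state.

What would one expect with no numbers at hand? The forecaster reasoned that a four-center addition in the ground state is orbital-forbidden, so the two new bonds should not be able to form symmetrically. It reasoned that the nitrogen lone pair feeds into the carbonyl and makes C2 a poor electrophile. The forecaster judged the alkene to be electron-rich too, so a polar channel of low energy was not expected. The forecaster thought that the carbon-carbon contact should be the more tractable one, so C2-C7 would change before O9-C1. The oxygen was then expected to swing round and close the ring in a second stage. The transition state was expected to be central on the path, and the barrier was expected to lie above that of ordinary pericyclic additions.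

Now the path itself, from the reactant end. Conventions for these notes: what follows is electronic energy at B3LYP-D3(BJ)/def2-SVP in the gas phase wherever nothing else is named, with each barrier counted from the complex of the two partners. Also, by bond order is meant the Wiberg bond order in the IAO basis, by charge the IAO charge. The thing to watch is the pair of contacts between the two molecules. Near the start, at 7% of the stretch of the path in which the bonds change the electronic energy at B3LYP-D3(BJ)/def2-SVP in the gas phase is 49.0 kcal/mol above the complex of the two partners, with C2-C7 at 2.29 Å (bond order 0.06), O9-C1 at 2.05 Å (0.08).

Where is the top? The transition state lies at 34% of the stretch of the path in which the bonds change. For the position, the blind forecast that the transition state would be central does not hold: judged by how far the bond changes have come, the transition state is early.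

The height of that top comes out as a 64.3 kcal/mol barrier in electronic energy above the complex of the two partners at B3LYP-D3(BJ)/def2-SVP in the gas phase. A single-point check on the same geometry gives a 65.6 kcal/mol barrier in electronic energy above the complex of the two partners at ωB97M-V/def2-TZVP//B3LYP-D3(BJ)/def2-SVP in the gas phase. On the height, then: the blind forecast of 46.0 kcal/mol for the barrier in electronic energy above the complex of the two partners at B3LYP-D3(BJ)/def2-SVP in the gas phase came out 18.3 kcal/mol too low.

Next question: which of the two contacts is further on at the top? The computed bond orders say that at the transition state, O9-C1 and C2-C7 are about equally far along. O9-C1 reaches half of its change at 39% of the stretch of the path in which the bonds change, and C2-C7 reaches half of its change at 41% of that stretch. As to the sequence, the blind forecast that C2-C7 would change before O9-C1 along the path stays open: the calculation does not settle it. The forecast that the path would run in two stages does not hold: the path runs in one stage.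

Last, look at the ring at the product end of the stretch: at 98% of the stretch of the path in which the bonds change the electronic energy at B3LYP-D3(BJ)/def2-SVP in the gas phase is 23.7 kcal/mol above the complex of the two partners, with C2-C7 at 1.73 Å (bond order 0.87), O9-C1 at 1.52 Å (0.90).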